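`CC(=O)[N-:3][N+:1](C)=[CH2:9].C1CC1[C:7]#[CH:8]`

Which atoms of these two molecules become bonded to each other, and what does each of them carry?

Let us go through the drawing slowly: an acetyl group sits on N3, a methyl group sits on N1, and a cyclopropyl group sits on C7, in `CC(=O)[N-:3][N+:1](C)=[CH2:9].C1CC1[C:7]#[CH:8]>>CC(=O)[N:3]1[N:1](C)[CH2:9][C:7](C2CC2)=[CH:8]1`. As drawn, from left to right, this step is a 1,3-dipolar cycloaddition of an azomethine imine to an alkyne.

On the left, the azomethine imine is a chain of three atoms, C9, N1 and N3. C9 is a methylene end, joined by a double bond to N1, which bears the formal positive charge. N3 bears the formal negative charge and is joined to N1 by a single bond. The alkyne beside it is terminal: a triple bond joins C7 to C8, and C8 carries a hydrogen. On the right stands one neutral molecule with a five-membered ring. Its ring runs N3, N1, C9, C7, C8 and back to N3. Two bonds form. The new bond C9-C7 joins the methylene end to the carbon with the cyclopropyl group. The new bond N3-C8 joins the nitrogen with the acetyl group to the carbon with the hydrogen. C9-N1 drops to a single bond, and C7-C8 drops from a triple to a double bond.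

The energies are electronic, in the gas phase; both levels are run on one set of geometries, from B3LYP-D3(BJ)/def2-SVP; each reaction energy is taken between the separate, relaxed molecules of the two sides. At B3LYP-D3(BJ)/def2-SVP this step's reaction energy is -64.0 kcal/mol; at ωB97M-V/def2-TZVP it is -62.7 kcal/mol; the shift is +1.3 kcal/mol. Over 137 counted steps of this class, the shift has a median of +1.7 kcal/mol, eight of ten from +0.7 kcal/mol to +2.8 kcal/mol; this step is among those counted and lies inside that span. With a further step of this class in hand, the reaction energy at ωB97M-V/def2-TZVP is estimated as the one at B3LYP-D3(BJ)/def2-SVP plus 1.7 kcal/mol, with a margin of 1.1 kcal/mol, that span's farthest reach from its median; what the margin covers is the shift's spread among the counted steps, not the error of either level. For this step the rule yields -64.0 kcal/mol plus 1.7 kcal/mol, that is -62.3 kcal/mol; the value computed at ωB97M-V/def2-TZVP is -62.7 kcal/mol; 0.4 kcal/mol apart, inside the margin.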